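`Cl[C:2]([CH:6]=[C:9]=[O:4])=[O:3].FC(F)(F)[C:8](C(F)(F)F)=[O:1]>>FC(F)(F)[C:8]1(C(F)(F)F)[O:3][C:2](Cl)=[CH:6][C:9](=[O:4])[O:1]1`

`CC(C)O[C:2](=[O:3])[CH:6]=[C:9]=[O:4].FC(F)(F)[C:8](C(F)(F)F)=[O:1]>>CC(C)O[C:2]1=[CH:6][C:9](=[O:4])[O:1][C:8](C(F)(F)F)(C(F)(F)F)[O:3]1`

The pair shown is made of two reactions of a single class: from left to right as drawn, a [4+2] cycloaddition of an alpha-oxoketene with a carbonyl compound to a 1,3-dioxin-4-one each time.

The chloro member and the isopropoxy member both start from the same ketone, `[O:1]=[C:8](C(F)(F)F)C(F)(F)F`, whose C8 carries two trifluoromethyl groups and a double bond to O1. Its partner on the left-hand side is a ketene chain in both: O3 double-bonded to C2, C2 singly bonded to C6, and C6 double-bonded to C9, which also has a double bond to O4. In the chloro member that partner is `O=C=CC(=O)Cl`, and in the isopropoxy member it is `CC(C)OC(=O)C=C=O`.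

The right-hand side of each reaction is one molecule with a six-membered ring. Its ring atoms run O1, C8, O3, C2, C6, C9 and back to O1.

Two bonds form in both reactions: O3-C8 and C9-O1. O3-C2, C6-C9 and C8-O1 each drops to a single bond, and C2-C6 rises to a double bond.

The one group that is changed is the substituent on C2: a chlorine atom in the chloro member, and an isopropoxy group, attached through its own oxygen, in the isopropoxy member. It stands on C2 on both sides, so it sits directly on an atom whose bonds change. C2 is bonded to O3, one end of the new O3-C8 bond. C9, one end of the new C9-O1 bond, is reached from C2 through C6.

Reactants and products keep their gas-phase structures, and the solvent model is applied to these in a single-point calculation; right-hand side less left-hand side, taken between the separate, relaxed molecules of the two sides: that is either member's reaction energy; reaction energies are ranked with their signs, the more negative being the lower, and not ranked at 1.0 kcal/mol or less apart; the four reaction energies are electronic energies, computed at B3LYP-D3(BJ)/def2-SVP.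

In the gas phase, -21.5 kcal/mol is computed as the reaction energy of the chloro member, -23.6 kcal/mol as that of the isopropoxy member, so that the isopropoxy member lies 2.1 kcal/mol lower.

In a conductor-like polarizable continuum model of acetonitrile the reaction energy of the chloro member is -19.2 kcal/mol and that of the isopropoxy member -23.1 kcal/mol; the isopropoxy member's reaction energy is the lower of the two, by 3.9 kcal/mol.

The difference, the isopropoxy member's reaction energy less the chloro member's, is itself a reaction energy: that of a formal exchange, the isopropoxy member's reaction run forwards and the chloro member's run backwards.

From the gas phase to the conductor-like model of acetonitrile, +2.3 kcal/mol is the shift of the chloro member's reaction energy and +0.5 kcal/mol that of the isopropoxy member's; the difference reads -2.1 kcal/mol in the gas phase and -3.9 kcal/mol in the conductor-like model of acetonitrile and so changes by 1.8 kcal/mol.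

The count for this class covers 824 pairs built from 468 reactions: this change of medium shifts a reaction energy by 1.7 kcal/mol and the difference within a pair by 0.5 kcal/mol, median sizes; in eight pairs out of ten the difference changes by at most 1.1 kcal/mol; a lower member is named in the gas phase in 551 pairs; in the conductor-like model of acetonitrile that member stays lower in 502, gives way in 1, and the call is too close in 48; this pair is part of that count.

If a further pair from the class is to be judged, take the difference as it stands in the gas phase and use that value in the conductor-like model of acetonitrile: eight pairs out of ten stay within 1.1 kcal/mol; the lower member stays the lower in 502 of 551 pairs that can be ranked; the 0.5 kcal/mol of a difference compares with 1.7 kcal/mol for a reaction energy on its own: at least double; whether the continuum model is right in itself, these counts do not say.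

This pair: a change of 1.8 kcal/mol in the difference, outside the 1.1 kcal/mol that covers eight pairs in ten; the ranking is the same both times: the isopropoxy member lies lower in the gas phase and in the conductor-like model of acetonitrile.

How often such an estimate holds was counted on some computed cases of the class; for further cases it may hold less often.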